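In `CCC[N-:8]/[N+:3](C)=[N:6]/C.Cl[C:7]#[CH:1]>>CCC[N:8]1[N:3](C)[N:6](C)[CH:1]=[C:7]1Cl` the bonds to be made are N6-C1 and N8-C7, and none is drawn as broken. As drawn, from left to right, this step is a 1,3-dipolar cycloaddition of an azimine to an alkyne. The azimine is an open chain of three nitrogen atoms with N3 in the centre. N3 carries a methyl group and a formal positive charge. N6, at one end of the chain, carries a methyl group and is joined to N3 by a double bond, while N8, at the other end, carries a propyl group and a formal negative charge. The alkyne is chloroethyne, with a triple bond between C1 and C7. Its C1 end, which bears the hydrogen atom, takes N6, and its C7 end, which bears the chlorine atom, takes N8. N6-N3 drops to a single bond, and the C1-C7 triple bond becomes a double bond. The product `CCC[N:8]1[C:7](Cl)=[CH:1][N:6](C)[N:3]1C` is a neutral five-membered ring of N8, N3, N6, C1 and C7, with its three nitrogen atoms in a row, and N3 and N8 carry no formal charge in it. The barriers told here are electronic energies, all at B3LYP-D3(BJ)/def2-SVP; the geometries are those optimised in the gas phase, and a solvent model enters by single-point energies on them; every barrier is taken from the separated molecules. For this step a barrier of 15.3 kcal/mol in a conductor-like polarizable continuum model of acetonitrile stands beside one of 13.9 kcal/mol in the SMD (solvation model based on density) continuum model of acetonitrile: a change of -1.4 kcal/mol. Taking the 418 counted steps of the class together, eight of ten shifts lie from -1.5 kcal/mol to -0.5 kcal/mol, around a median of -1.0 kcal/mol; this step belongs to those counted and lies within that span. If a further step of this class is in question, take 1.0 kcal/mol off its barrier in the conductor-like model of acetonitrile to estimate the one in the SMD model of acetonitrile, plus or minus 0.5 kcal/mol, the span's greatest distance from the median; the margin is on the shift alone, not on how true either model is. This step's barrier by the rule is 15.3 kcal/mol less 1.0 kcal/mol, which is 14.3 kcal/mol; the calculation in the SMD model of acetonitrile gives 13.9 kcal/mol, a distance of 0.4 kcal/mol, inside the margin; without the 1.0 kcal/mol of the rule the gap is 1.4 kcal/mol.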